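`C[C:6](=[O:5])[C:4](c1cccnc1)=[C:8]=[O:1].[CH:2]#[CH:3]>>C[c:6]1[o:5][cH:2][cH:3][c:8](=[O:1])[c:4]1-c1cccnc1`

`CCC[C:4](=[C:8]=[O:1])[C:6](C)=[O:5].[CH:2]#[CH:3]>>CCC[c:4]1[c:8](=[O:1])[cH:3][cH:2][o:5][c:6]1C`

The two reactions shown share their class: either one, taken from left to right as drawn, is a [4+2] cycloaddition of an alpha-oxoketene with an alkyne to a 4H-pyran-4-one.

The single change between the two structures is one group: the 3-pyridyl member carries a 3-pyridyl group where the propyl member carries a propyl group. On the left-hand side of each member stand two molecules, an alpha-oxoketene and an alkyne. In the alpha-oxoketene, C4 is bonded to C8, which bears O1, and to C6, which bears O5 and a methyl group. In the alkyne, C2 and C3 are joined by a triple bond. On the right-hand side of each member stands one molecule, built on a six-membered ring that holds one oxygen atom. The ring atoms, in sequence, are O5, C2, C3, C8, C4 and C6. In both members two bonds form, O5-C2 and C8-C3, and these close the ring. No pair of bonded atoms on the left-hand side is parted on the right-hand side. C6-C4 rises to a double bond, O5-C6 and C4-C8 each drop to a single bond, and C2-C3 drops to a double bond. The changed group sits on C4 on each side, an atom whose bonds change. It stands next to C6 and C8, and C8 is one end of the new bond C8-C3.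

Either member's reaction energy is a difference between the separate, relaxed molecules of the two sides: right-hand side less left-hand side; what is compared throughout is the electronic reaction energy in the gas phase; lower means more negative or less positive, and a lower member is named only where the two differ by more than 1.0 kcal/mol; reactants and products keep the structures optimised at B3LYP-D3(BJ)/def2-SVP, at whichever level their energy is computed. The 3-pyridyl member's reaction energy at B3LYP-D3(BJ)/def2-SVP amounts to -66.4 kcal/mol, the propyl member's to -65.8 kcal/mol; the two differ by 0.6 kcal/mol: too close to call. At B3LYP-D3(BJ)/def2-TZVP the reaction energy of the 3-pyridyl member is -58.4 kcal/mol and that of the propyl member -57.2 kcal/mol: a difference of 1.2 kcal/mol, and the 3-pyridyl member lies lower. Run the propyl member's reaction forwards and the 3-pyridyl member's backwards, on paper: the energy of that exchange is the propyl member's reaction energy less the 3-pyridyl member's. The shifts from B3LYP-D3(BJ)/def2-SVP to B3LYP-D3(BJ)/def2-TZVP are +8.0 kcal/mol (the 3-pyridyl member) and +8.6 kcal/mol (the propyl member); that takes the difference from +0.6 kcal/mol to +1.2 kcal/mol: a change of 0.6 kcal/mol. In this class, where 333 pairs of 229 reactions are counted, this change of level shifts a reaction energy by 7.8 kcal/mol and the difference within a pair by 0.3 kcal/mol, median sizes; in eight pairs out of ten the difference changes by at most 0.7 kcal/mol; of 217 pairs with a lower member at B3LYP-D3(BJ)/def2-SVP, that member is still the lower at B3LYP-D3(BJ)/def2-TZVP in 210, the other one in none, and the call is too close in 7; the pairs counted for the class include this pair. In the case of one more pair from this class, the difference at B3LYP-D3(BJ)/def2-TZVP can be put equal to the one at B3LYP-D3(BJ)/def2-SVP, a rule that is off by 0.7 kcal/mol or less eight times out of ten; the ranking is kept in 210 of 217 ranked pairs; for a single reaction energy the median shift is 7.8 kcal/mol: at least twice a difference's 0.3 kcal/mol; the counts compare one setting with the other and give no verdict on either level. In this pair the difference changes by 0.6 kcal/mol, within the rule's 0.7 kcal/mol; at B3LYP-D3(BJ)/def2-SVP no lower member can be named, while at B3LYP-D3(BJ)/def2-TZVP the 3-pyridyl member lies lower.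

How often such an estimate holds was counted on some computed cases of the class; for further cases it may hold less often.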